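`[cH:5]1[cH:6][cH:10][n:4][n:8][cH:2]1.CO/[CH:7]=[CH:1]/[N+](=O)[O-]`

Student: Which bonds have to be made and broken when pyridazine meets this methoxy nitroalkene?

Tutor: Two bonds have to be made, C10-C7 and C2-C1, in the reaction as drawn: `[cH:5]1[cH:6][cH:10][n:4][n:8][cH:2]1.CO/[CH:7]=[CH:1]/[N+](=O)[O-]>>CO[C@H:7]1[C@@H:10]2[CH:6]=[CH:5][C@@H:2]([N:8]=[N:4]2)[C@@H:1]1[N+](=O)[O-]`. As drawn, from left to right, this step is a Diels-Alder reaction of an azine with an alkene. On the left stands pyridazine, a six-membered ring with two neighbouring nitrogen atoms, N4 and N8. C10 is the ring carbon bonded to N4, C2 is the ring carbon bonded to N8, and each carries one hydrogen. The partner is an open-chain alkene with C7 and C1 joined by the double bond: C7 carries a methoxy group and one hydrogen, C1 carries a nitro group and one hydrogen, and the two groups are drawn trans. On the right stands one bicyclic molecule. C10 and C2 are its bridgeheads, and three two-atom bridges link them: N4 and N8, C6 and C5, C7 and C1. C7, C10, C2 and C1 are drawn as stereocentres, each with a set configuration. No bond breaks outright as drawn. C7-C1 drops to a single bond, and C10-N4, N8-C2, C6-C10 and C5-C2 each drop to a single bond. N4-N8 rises to a double bond, and C5-C6 rises to a double bond.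

Reaction energies are differences between the separate, relaxed molecules of the two sides; all energies are electronic energies in the gas phase; one set of geometries, optimised at B3LYP-D3(BJ)/def2-SVP, serves both levels. From B3LYP-D3(BJ)/def2-SVP to B3LYP-D3(BJ)/def2-TZVP this step's reaction energy goes from -1.1 kcal/mol to 4.3 kcal/mol, a shift of +5.4 kcal/mol; the reaction energy's sign turns between the two levels. For this class (586 counted steps), the median shift is +6.0 kcal/mol and eight of ten fall between +5.1 kcal/mol and +7.5 kcal/mol; this step, one of those counted, lies inside that span. For a further step in this class, add 6.0 kcal/mol to its reaction energy at B3LYP-D3(BJ)/def2-SVP to estimate the one at B3LYP-D3(BJ)/def2-TZVP, usually to within 1.5 kcal/mol, that span's farthest reach from its median; such a margin covers the move from one level to the other and says nothing of the error left at the second. For this step the rule yields -1.1 kcal/mol plus 6.0 kcal/mol, that is 4.9 kcal/mol, against 4.3 kcal/mol at B3LYP-D3(BJ)/def2-TZVP, 0.6 kcal/mol away, inside the margin.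

How often such an estimate holds was counted on some computed cases of the class; for further cases it may hold less often.

B3LYP-D3(BJ)/def2-TZVP puts this step's reaction energy too high: on the same geometries ωB97M-V/def2-TZVP gives -7.0 kcal/mol. In electronic energy the step is therefore downhill, not uphill.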